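The drawn structures put an acetyl group on one reacting carbon and an oxazole ring on another: `CC(=O)[CH:9]=[N+:7]=[N-:3].c1coc([C:1]#[CH:5])n1>>CC(=O)[C@@H:9]1[N:7]=[N:3][C:1](c2ncco2)=[CH:5]1`. C9, the diazo carbon, bears the acetyl group and one hydrogen. C1, an alkyne carbon, bears the oxazole ring through the ring carbon between nitrogen and oxygen, and C5, the other alkyne carbon, bears one hydrogen. As drawn, from left to right, this step is a 1,3-dipolar cycloaddition of a diazo compound to an alkyne. Two bonds form: C9-C5 and N3-C1. C9-N7 drops to a single bond, and C5-C1, a triple bond in the alkyne, is a double bond in the product. In the calculated transition state the reacting atoms form a ring of five atoms, and the non-reacting carbonyl group on C9 is s-trans.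

The forecaster reasoned that the acetyl group would pull electron density out of the dipole. It reasoned that the oxazole ring would make the alkyne somewhat electron poor. The forecaster judged the frontier orbital match mediocre, and it expected that match to raise the barrier. The terminal alkyne should keep that barrier from being extreme. The forecaster expected the reaction to release energy, since two pi bonds would be exchanged for two sigma bonds. It reasoned that the acetyl group would lose its conjugation with the diazo unit, and that this would temper the energy released.

A number needs a convention: what follows is electronic energy at ωB97M-V/def2-TZVP on geometries from B3LYP-D3(BJ)/def2-SVP in the gas phase wherever nothing else is named, with each barrier counted from the separated molecules. For the saddle point the calculation arrives at a 16.4 kcal/mol barrier in electronic energy above the separated molecules at ωB97M-V/def2-TZVP//B3LYP-D3(BJ)/def2-SVP in the gas phase. The blind forecast of 17.0 kcal/mol for the barrier in electronic energy above the separated molecules at ωB97M-V/def2-TZVP//B3LYP-D3(BJ)/def2-SVP in the gas phase was 0.6 kcal/mol too high, which counts as a hit.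

The first term to enter is zero-point energy, which yields a 17.1 kcal/mol barrier in electronic energy with zero-point energy above the separated molecules at ωB97M-V/def2-TZVP//B3LYP-D3(BJ)/def2-SVP in the gas phase. The enthalpy of activation is the heat content of the saddle point minus that of the separated molecules, with zero-point and thermal energy counted in. For this quantity the computed value is a 16.8 kcal/mol barrier in enthalpy above the separated molecules at ωB97M-V/def2-TZVP//B3LYP-D3(BJ)/def2-SVP in the gas phase. Free energy comes next, as a 27.9 kcal/mol barrier in free energy (harmonic, 1 atm) above the separated molecules at ωB97M-V/def2-TZVP//B3LYP-D3(BJ)/def2-SVP in the gas phase. Going from electronic energy to free energy (harmonic, 1 atm) at B3LYP-D3(BJ)/def2-SVP in the gas phase raises the barrier, counted from the separated molecules, by 11.5 kcal/mol. Treating the low modes after Grimme yields a 29.7 kcal/mol barrier in free energy (low modes after Grimme, 1 atm) above the separated molecules at ωB97M-V/def2-TZVP//B3LYP-D3(BJ)/def2-SVP in the gas phase. The standard state is the last variable, and here the calculation offers a 26.0 kcal/mol barrier in free energy (harmonic, 1 M) above the separated molecules at ωB97M-V/def2-TZVP//B3LYP-D3(BJ)/def2-SVP in the gas phase and a 27.8 kcal/mol barrier in free energy (low modes after Grimme, 1 M) above the separated molecules at ωB97M-V/def2-TZVP//B3LYP-D3(BJ)/def2-SVP in the gas phase.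

The geometries now stay fixed while the method changes. The barrier in electronic energy above the separated molecules in the gas phase, always with the saddle point and the minima on both sides as optimised at B3LYP-D3(BJ)/def2-SVP, comes to 13.2 kcal/mol at B3LYP-D3(BJ)/def2-SVP, 14.7 kcal/mol at M06-2X/6-31G(d), 18.7 kcal/mol at ωB97X-D/def2-TZVP and 16.4 kcal/mol at ωB97M-V/def2-TZVP. In electronic energy in the gas phase, the change from B3LYP-D3(BJ)/def2-SVP to M06-2X/6-31G(d)//B3LYP-D3(BJ)/def2-SVP raises the barrier, counted from the separated molecules, by 1.5 kcal/mol. In electronic energy in the gas phase, the change from B3LYP-D3(BJ)/def2-SVP to ωB97X-D/def2-TZVP//B3LYP-D3(BJ)/def2-SVP raises the barrier, counted from the separated molecules, by 5.5 kcal/mol.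

The path ends in the product. The calculation closes it with a -44.9 kcal/mol reaction energy in electronic energy between the minima at the two ends of the path at ωB97M-V/def2-TZVP//B3LYP-D3(BJ)/def2-SVP in the gas phase. Its counterpart is a -39.8 kcal/mol reaction energy in electronic energy between the minima at the two ends of the path at B3LYP-D3(BJ)/def2-SVP in the gas phase. The separated molecules give a -51.4 kcal/mol reaction energy in electronic energy between the separate, relaxed molecules of the two sides at ωB97M-V/def2-TZVP//B3LYP-D3(BJ)/def2-SVP in the gas phase. The blind forecast of -42.0 kcal/mol for the reaction energy in electronic energy between the separate, relaxed molecules of the two sides at ωB97M-V/def2-TZVP//B3LYP-D3(BJ)/def2-SVP in the gas phase was 9.4 kcal/mol too high.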